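Which bonds have to go in `N#Cc1cccc([C:2]2=[C:3](C(F)(F)F)[CH2:6][N:7]=[N:1][CH2:4]2)c1>>N#Cc1cccc([C:2]([C:3](C(F)(F)F)=[CH2:6])=[CH2:4])c1.[N:7]#[N:1]`? C6-N7 breaks, and C4-N1 breaks. The reactant ring has six members. The aryl ring with the cyano group stands on C2, and the trifluoromethyl group stands on C3. C6-C3 and C2-C4 each rise to a double bond, C3-C2 drops to a single bond, and N1-N7 becomes the triple bond of dinitrogen. The step drawn here, read from left to right, is a retro-Diels-Alder loss of dinitrogen from a 3,6-dihydropyridazine to a diene.

A sceptic now has to ask what a single barrier for this change can mean. Which kind of energy does it use? From which zero is it counted? Any number needs its terms stated: energies are given in electronic energy at ωB97M-V/def2-TZVP//B3LYP-D3(BJ)/def2-SVP in the gas phase, unless something else is named, and a barrier is counted from the reactant at its lowest located minimum. For the bare climb to the saddle point, the calculation gives a barrier in electronic energy above the reactant at its lowest located minimum at ωB97M-V/def2-TZVP//B3LYP-D3(BJ)/def2-SVP in the gas phase that comes to 12.5 kcal/mol.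

Does the motion of the nuclei at zero point matter? Adding that term brings a barrier in electronic energy with zero-point energy above the reactant at its lowest located minimum at ωB97M-V/def2-TZVP//B3LYP-D3(BJ)/def2-SVP in the gas phase that comes to 10.6 kcal/mol. What does enthalpy say? Here the answer is a barrier in enthalpy above the reactant at its lowest located minimum at ωB97M-V/def2-TZVP//B3LYP-D3(BJ)/def2-SVP in the gas phase that comes to 10.8 kcal/mol. Free energy is the next thing to ask for, and the optimised structures yield a barrier in free energy (harmonic, 1 atm) above the reactant at its lowest located minimum at ωB97M-V/def2-TZVP//B3LYP-D3(BJ)/def2-SVP in the gas phase that comes to 10.3 kcal/mol. What of the treatment of the low modes? That choice leads to a barrier in free energy (low modes after Grimme, 1 atm) above the reactant at its lowest located minimum at ωB97M-V/def2-TZVP//B3LYP-D3(BJ)/def2-SVP in the gas phase that comes to 10.4 kcal/mol.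

One more term needs checking. The standard state of a free energy names the concentration or pressure at which each species is taken to be present. Under the concentration convention, the harmonic count stands as a barrier in free energy (harmonic, 1 M) above the reactant at its lowest located minimum at ωB97M-V/def2-TZVP//B3LYP-D3(BJ)/def2-SVP in the gas phase that comes to 10.3 kcal/mol. The low-mode count on the same state leaves a barrier in free energy (low modes after Grimme, 1 M) above the reactant at its lowest located minimum at ωB97M-V/def2-TZVP//B3LYP-D3(BJ)/def2-SVP in the gas phase that comes to 10.4 kcal/mol.

From where does the count begin? A single molecule enters the step. The minimum at the reactant end of the path is a starting point of its own. On that footing, the climb appears as a barrier in electronic energy above the minimum at the reactant end of the path at ωB97M-V/def2-TZVP//B3LYP-D3(BJ)/def2-SVP in the gas phase that comes to 12.5 kcal/mol.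

Where does the step lead? The step has a -37.5 kcal/mol reaction energy in electronic energy between the minima at the two ends of the path at ωB97M-V/def2-TZVP//B3LYP-D3(BJ)/def2-SVP in the gas phase. It also has a -31.8 kcal/mol reaction energy in electronic energy between the minima at the two ends of the path at B3LYP-D3(BJ)/def2-SVP in the gas phase.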